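How high is the barrier of the step `Cc1ccc([C:2](=[O:9])/[CH:4]=[C:1](/C(F)(F)F)[O:5][SiH3:7])cc1>>Cc1ccc(/[C:2]([O:9][SiH3:7])=[CH:4]/[C:1](C(F)(F)F)=[O:5])cc1`, and what does its transition state look like?

The forecaster pictured the silyl group travelling from O5 to O9 through a cyclic arrangement of O5, C1, C4, C2, O9 and Si7. The step drawn here, read from left to right, is a 1,5-shift of a silyl group between the two oxygens of a silyl enol ether of a 1,3-dicarbonyl compound. In the drawn reactant Si7 is bonded to O5 on C1, and C1 also carries the trifluoromethyl group. C2 carries the aryl ring and the carbonyl oxygen O9. The two drawings show what has to change: O9-Si7 forms, O5-Si7 breaks, C1-O5 and C2-C4 each rise to a double bond, and O9-C2 and C4-C1 each drop to a single bond.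

The forecaster reasoned that silicon at the saddle point should be pentacoordinate and bound to both oxygens. It reasoned that this should be an easy arrangement for a silyl group bearing only hydrogens. The forecaster argued that the trifluoromethyl group should drain electron density from O5 and weaken its donation to silicon. It expected the product to benefit from conjugation of the enol ether double bond with the aryl ring. The forecaster concluded that the product should be somewhat more stable than the reactant. From this one would expect a central transition state. The forecaster expected both oxygen-silicon distances to be stretched beyond a normal single bond. It judged that the breaking O5-Si7 should stay somewhat shorter than the forming O9-Si7.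

The calculation locates a saddle point with a single imaginary frequency of 262i cm-1. In the optimised reactant Si7 sits on O5, with an O5-Si7 distance of 1.72 Å at the reactant end of the path. The optimised saddle point has an O5-Si7 distance of 1.90 Å at the transition state. The forecast of 1.90 Å for O5-Si7 was exactly right, which counts as a hit. On the side of the incoming oxygen, the same structure has an O9-Si7 distance of 1.91 Å. For this distance, the forecast of 2.02 Å for O9-Si7 was 0.11 Å too long, which counts as a hit. With the silyl group settled on O9, the computed structure has an O9-Si7 distance of 1.72 Å at the product end of the path. O9-Si7 at the transition state, 1.91 Å, and O5-Si7, 1.90 Å, are about the same.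

The next question is how far the bonds have come at the saddle point. For this measure, charges are IAO charges and bond orders are Wiberg bond orders in the IAO basis, at B3LYP-D3(BJ)/def2-SVP. The two bonds to silicon show an O9-Si7 bond order of 0.47 at the transition state and an O5-Si7 bond order of 0.46. In the carbon chain of the migration framework the computed structure has a C2-C4 bond order of 1.27 and a C4-C1 bond order of 1.43. Its carbon-oxygen bonds come with a C1-O5 bond order of 1.38 and an O9-C2 bond order of 1.39. Along the path the bonds change in one stage. O9-Si7 makes up 50% of the stretching of the two forming and breaking bonds in the imaginary mode, and O5-Si7 makes up 50% of the stretching of the two forming and breaking bonds in the imaginary mode. O9-Si7 has made 61% of its change in bond order at the transition state, and O5-Si7 has made 39% of its change in bond order. On average the two forming and breaking bonds stand at 50% of their change in bond order. As to the position of the saddle point on the path, the blind forecast that the transition state would be central holds: the saddle point is central.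

That leaves the height of the climb. Barriers are counted from the minimum at the reactant end of the path; unless something else is named they are given in enthalpy, in the gas phase, at ωB97M-V/def2-TZVP//B3LYP-D3(BJ)/def2-SVP. Two continuum media can be set beside the isolated molecule. Going from the gas phase to the SMD (solvation model based on density) continuum model of acetonitrile at B3LYP-D3(BJ)/def2-SVP, in electronic energy, lowers the barrier, counted from the reactant at its lowest located minimum, by 1.4 kcal/mol. Going from the gas phase to the SMD (solvation model based on density) continuum model of toluene at B3LYP-D3(BJ)/def2-SVP, in electronic energy, moves the barrier, counted from the reactant at its lowest located minimum, by 0.5 kcal/mol, which counts as about the same. The main figure comes from a series of methods applied to one set of structures. With the saddle point and the minima on both sides kept as optimised at B3LYP-D3(BJ)/def2-SVP, the barrier in enthalpy above the minimum at the reactant end of the path in the gas phase comes to 5.1 kcal/mol at B3LYP-D3(BJ)/def2-SVP, 4.6 kcal/mol at B3LYP/6-31G(d), 4.3 kcal/mol at B3LYP-D3(BJ)/6-31G(d), 5.5 kcal/mol at M06-2X/6-31G(d) and 5.6 kcal/mol at ωB97M-V/def2-TZVP. The blind forecast of 17.0 kcal/mol for the barrier in enthalpy above the minimum at the reactant end of the path at ωB97M-V/def2-TZVP//B3LYP-D3(BJ)/def2-SVP in the gas phase was 11.4 kcal/mol too high.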